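Student: My notes quote several values for the barrier of this cycloaddition; which one is the barrier?

Tutor: Let us begin with the molecules. The diene `CC[C:1]1=[CH:3][CH:6]=[CH:2]C1` is a five-membered ring that carries an ethyl group on C1, while C2, at the other end of the diene unit, bears only a hydrogen. The partner `O=C[C:8](Br)=[CH2:4]` has a bromine and an aldehyde group on C8, and C4 is a plain methylene end. C1-C8 forms and C2-C4 forms. C3-C6 rises to a double bond, while C1-C3, C6-C2 and C8-C4 each drop to a single bond. At the saddle point the reacting atoms make a ring of six atoms, in the exo arrangement, with the aldehyde group s-cis to the reacting C8-C4 double bond. That is one geometry. How high does it lie, in which kind of energy, and counted from where?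

A convention comes before any value: the level is ωB97M-V/def2-TZVP//B3LYP-D3(BJ)/def2-SVP in the gas phase and the energies are given in electronic energy, unless something else is named; a barrier is counted from the separated molecules. Under that convention the saddle point has a barrier of 9.1 kcal/mol in electronic energy above the separated molecules at ωB97M-V/def2-TZVP//B3LYP-D3(BJ)/def2-SVP in the gas phase.

Now walk through the kinds of energy. With the vibrational ground level included, the same point shows a barrier of 11.0 kcal/mol in electronic energy with zero-point energy above the separated molecules at ωB97M-V/def2-TZVP//B3LYP-D3(BJ)/def2-SVP in the gas phase. The thermal step leads to a barrier of 10.5 kcal/mol in enthalpy above the separated molecules at ωB97M-V/def2-TZVP//B3LYP-D3(BJ)/def2-SVP in the gas phase. Next in line stands a barrier of 24.3 kcal/mol in free energy (harmonic, 1 atm) above the separated molecules at ωB97M-V/def2-TZVP//B3LYP-D3(BJ)/def2-SVP in the gas phase.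

What about the softest vibrations? In the treatment after Grimme each vibration's entropy is placed between that of a harmonic oscillator and that of a free rotor, closer to the rotor the softer the vibration is, while zero-point energy and enthalpy stay harmonic. With it the calculation gives a barrier of 24.9 kcal/mol in free energy (low modes after Grimme, 1 atm) above the separated molecules at ωB97M-V/def2-TZVP//B3LYP-D3(BJ)/def2-SVP in the gas phase. Changing the standard state as well leads to a barrier of 23.0 kcal/mol in free energy (low modes after Grimme, 1 M) above the separated molecules at ωB97M-V/def2-TZVP//B3LYP-D3(BJ)/def2-SVP in the gas phase.

From where else can the count begin? With the other starting point the computed value is a barrier of 14.8 kcal/mol in electronic energy above the complex of the two partners at ωB97M-V/def2-TZVP//B3LYP-D3(BJ)/def2-SVP in the gas phase. The corresponding free-energy entry is a barrier of 17.3 kcal/mol in free energy (low modes after Grimme, 1 M) above the complex of the two partners at ωB97M-V/def2-TZVP//B3LYP-D3(BJ)/def2-SVP in the gas phase. As for the distance between the two zeros, counted from the complex of the two partners the barrier in electronic energy at B3LYP-D3(BJ)/def2-SVP in the gas phase is 8.7 kcal/mol higher than counted from the separated molecules. The depth of the complex is no sharp number here: in a double-zeta basis close partners borrow each other's basis functions, and that lowers both the complex and the transition state by a few kcal/mol against the separated molecules.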